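`Clc1ccc([C:3]#[N+:9][S-:8])cc1.C[C:5]#[CH:7]>>C[c:5]1[s:8][n:9][c:3](-c2ccc(Cl)cc2)[cH:7]1`

`Clc1ccc([C:3]#[N+:9][S-:8])cc1.CCO[C:5]#[CH:7]>>CCO[c:5]1[s:8][n:9][c:3](-c2ccc(Cl)cc2)[cH:7]1`

As drawn, from left to right, either reaction is a 1,3-dipolar cycloaddition of a nitrile sulfide to an alkyne.

The same nitrile sulfide enters both reactions, and in both its partner is a terminal alkyne whose carbon C7 carries one hydrogen. The nitrile sulfide is a chain of three atoms, C3, N9 and S8. C3 is joined to N9 by a triple bond, N9 carries a formal positive charge, and S8, singly bonded to N9, carries a formal negative charge. A para-chlorophenyl group stands on C3. The alkyne brings the triple bond C7-C5. In both reactions two bonds form, C3-C7 and S8-C5, and these join the two ends of the chain to the two alkyne carbons. No bond breaks. C3-N9 and C7-C5, triple in the reactants, are double bonds in a Kekulé form of the product ring, and the sulfur-nitrogen bond remains as a ring bond. The one group that is changed stands on C5. In the methyl member the alkyne is propyne, and C5 carries a methyl group. In the ethoxy member the alkyne is ethoxyethyne, and C5 carries an ethoxy group, bonded through its oxygen. C5 receives the new bond S8-C5, so the changed group sits directly on a reacting atom. Each product holds a five-membered isothiazole ring of three carbons, one nitrogen and one sulfur. In that ring the para-chlorophenyl group remains on C3, the hydrogen on C7 and the changed group on C5.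

Both kinds of energy are asked on one set of geometries, optimised at B3LYP-D3(BJ)/def2-SVP, with the harmonic frequencies from there; the level and the medium stay the same throughout: B3LYP-D3(BJ)/def2-SVP, in the gas phase; no lower barrier is named where the two lie within 1.0 kcal/mol; for either member a barrier is the height above the separated molecules; a zero-point-corrected energy holds the electronic energy and the zero-point energy of the harmonic vibrations.

In electronic energy, the methyl member has a barrier of 7.8 kcal/mol and the ethoxy member one of 3.2 kcal/mol; the ethoxy member's is the lower by 4.6 kcal/mol.

For the methyl member the barrier in the zero-point-corrected energy is 8.5 kcal/mol, for the ethoxy member it is 3.6 kcal/mol; the gap is 4.9 kcal/mol, and the lower barrier is the ethoxy member's.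

From electronic energy to the zero-point-corrected energy the methyl member's barrier moves by +0.7 kcal/mol and the ethoxy member's by +0.4 kcal/mol; with its sign, as the ethoxy member's barrier less the methyl member's, the gap reads -4.6 kcal/mol and then -4.9 kcal/mol: a move of 0.3 kcal/mol.

With 312 pairs of 247 reactions of this class counted, a barrier's move has a median size of 0.4 kcal/mol, a gap's move one of 0.1 kcal/mol, and eight of ten gaps move by no more than 0.3 kcal/mol; among the 99 pairs with a called gap in electronic energy the order is the same in the zero-point-corrected energy for 96, the other way round for none and too close to call for 3; this pair is one of those counted.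

If a further pair of this class is in question, the gap in electronic energy carries over to the zero-point-corrected energy as it is, within 0.3 kcal/mol in eight cases of ten; a single barrier is another matter: its median move, 0.4 kcal/mol, is at least twice the gap's, 0.1 kcal/mol; none of these numbers says how accurate the harmonic treatment is.

Here the gap moves by 0.3 kcal/mol and so lies within the 0.3 kcal/mol that eight of ten keep; the ethoxy member has the lower barrier in electronic energy and in the zero-point-corrected energy alike: the order holds.

How often such an estimate holds was counted on some computed cases of the class; for further cases it may hold less often.

Outside that comparison, on the same geometries, the more reliable ωB97M-V/def2-TZVP gives electronic barriers of 11.9 kcal/mol for the methyl member and 10.3 kcal/mol for the ethoxy member.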